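Let us start with what is drawn. The dipole `[CH:5]#[N+:7][O-:6]` is a chain of three heavy atoms, C5, N7 and O6, with a lone hydrogen on C5, a formal positive charge on N7 and a formal negative charge on O6. The alkene `CC(=O)OC[CH:1]=[C:3](C)C` has two methyl groups on C3, while C1 bears a hydrogen and a methylene group that leads on to the acetate. C5-C3 forms and O6-C1 forms, and we arrive at `CC(=O)OC[C@H]1ON=CC1(C)C`, whose ring holds five atoms.

What would one say with no computer at hand? The forecaster reasoned that the unsubstituted dipole is compact and reactive. It thought that the ester group, one carbon away from C1, would change little against a plain alkylated alkene. The forecaster judged that joining C5 to the carbon with the two methyl groups should cost something at the saddle point, and that the oxygen would usually go to the more substituted carbon. It therefore expected this path to lie somewhat above that of a simple alkene. For the reaction energy, the forecaster argued that trading two pi bonds for two sigma bonds should release much energy, and that the new quaternary centre would trim the release slightly.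

Now we need a convention: what follows is electronic energy at ωB97M-V/def2-TZVP on geometries from B3LYP-D3(BJ)/def2-SVP in the gas phase wherever nothing else is named, with each barrier counted from the separated molecules. For the climb to the saddle point we write down a 17.2 kcal/mol barrier in electronic energy above the separated molecules at ωB97M-V/def2-TZVP//B3LYP-D3(BJ)/def2-SVP in the gas phase. On that height, the blind forecast of 14.0 kcal/mol for the barrier in electronic energy above the separated molecules at ωB97M-V/def2-TZVP//B3LYP-D3(BJ)/def2-SVP in the gas phase was 3.2 kcal/mol too low. Across the whole step the calculation finds a reaction energy in electronic energy between the separate, relaxed molecules of the two sides at ωB97M-V/def2-TZVP//B3LYP-D3(BJ)/def2-SVP in the gas phase that comes to -47.9 kcal/mol. The blind forecast of -42.0 kcal/mol for the reaction energy in electronic energy between the separate, relaxed molecules of the two sides at ωB97M-V/def2-TZVP//B3LYP-D3(BJ)/def2-SVP in the gas phase was 5.9 kcal/mol too high.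

From where do we count? The two partners form a complex on the way in, and from it the same saddle point shows a 22.7 kcal/mol barrier in electronic energy above the complex of the two partners at ωB97M-V/def2-TZVP//B3LYP-D3(BJ)/def2-SVP in the gas phase. At the geometry's own level, counted from the complex of the two partners the barrier in electronic energy at B3LYP-D3(BJ)/def2-SVP in the gas phase is 7.6 kcal/mol higher than counted from the separated molecules. One caution: in a basis of this size each partner borrows the other's basis functions once the two are close, which lowers the complex and the transition state by a few kcal/mol against the separated molecules (basis-set superposition).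

Next we keep the geometries and change the level: the barrier in electronic energy above the separated molecules in the gas phase, always with the saddle point and the minima on both sides as optimised at B3LYP-D3(BJ)/def2-SVP, comes to 11.8 kcal/mol at B3LYP-D3(BJ)/def2-SVP, 15.6 kcal/mol at B3LYP-D3(BJ)/def2-TZVP, 14.3 kcal/mol at M06-2X/6-31G(d), 19.3 kcal/mol at M06-2X/def2-TZVP and 17.2 kcal/mol at ωB97M-V/def2-TZVP. Set against the geometry's own level, in electronic energy in the gas phase, the change from B3LYP-D3(BJ)/def2-SVP to B3LYP-D3(BJ)/def2-TZVP//B3LYP-D3(BJ)/def2-SVP raises the barrier, counted from the separated molecules, by 3.8 kcal/mol. With the other functional, in electronic energy in the gas phase, the change from B3LYP-D3(BJ)/def2-SVP to M06-2X/6-31G(d)//B3LYP-D3(BJ)/def2-SVP raises the barrier, counted from the separated molecules, by 2.5 kcal/mol. And in its triple-zeta form, in electronic energy in the gas phase, the change from B3LYP-D3(BJ)/def2-SVP to M06-2X/def2-TZVP//B3LYP-D3(BJ)/def2-SVP raises the barrier, counted from the separated molecules, by 7.5 kcal/mol.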